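`COc1ccccc1[C:2]([O:7][CH2:9][C:6]#[CH:5])=[CH2:4]`

The ring of atoms in which the bonds change runs from C4 through C2, O7, C9, C6 and C5 and closes at C4 again, six atoms at the transition state, in the reaction as drawn: `COc1ccccc1[C:2]([O:7][CH2:9][C:6]#[CH:5])=[CH2:4]>>COc1ccccc1[C:2](=[O:7])[CH2:4][CH:5]=[C:6]=[CH2:9]`. The step drawn here, read from left to right, is a propargyl Claisen-type [3,3]-sigmatropic rearrangement to an allene.

Take the reactant atom by atom. A benzene ring carries a methoxy group and, on the neighbouring ring carbon, C2. C2 has a double bond to the methylene carbon C4 and a single bond to O7. From O7 a single bond leads to the methylene carbon C9, and C9 is joined to C6, which has a triple bond to the terminal carbon C5. C4 and C5 are the two ends of this chain of six atoms, and O7-C9 is its middle bond.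

Setting the two sides of the drawing against each other names what must change. The new bond C4-C5 forms between the ends of the chain, and O7-C9 breaks. C2-O7 rises to a double bond, and C2 is then the carbonyl carbon of an aryl ketone. C4-C2 drops to a single bond. C9-C6 rises to a double bond. C6-C5, drawn triple in the reactant, is drawn double in the product, where C5, C6 and C9 make up the allene. C4 is then the methylene carbon between C2 and C5. The aryl ring and its methoxy group are drawn alike on both sides.

Barriers are counted from the minimum at the reactant end of the path; unless something else is named they are given in electronic energy, in the gas phase, at B3LYP-D3(BJ)/def2-SVP. Bond orders are Wiberg bond orders in the IAO basis. Along the path the bonds change in one stage.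

The two distances to follow are C4-C5 and O7-C9. 2% into the stretch of the path in which the bonds change, the electronic energy at B3LYP-D3(BJ)/def2-SVP in the gas phase stands at 11.7 kcal/mol above the minimum at the reactant end of the path; C4-C5 is 2.63 Å long (bond order 0.05), O7-C9 is 1.46 Å long (0.89).

Where does the transition state lie? The transition state lies at 40% of the stretch of the path in which the bonds change.

How high does it stand? The climb comes out as a 21.4 kcal/mol barrier in electronic energy above the minimum at the reactant end of the path at B3LYP-D3(BJ)/def2-SVP in the gas phase. Beside it stands a 26.4 kcal/mol barrier in electronic energy above the minimum at the reactant end of the path at ωB97M-V/def2-TZVP//B3LYP-D3(BJ)/def2-SVP in the gas phase.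

How far have the bond changes come there? Judged by how far the bond changes have come at the transition state, 36% on average (under 40% early, over 60% late), the transition state is early; the per cent of the stretch says where it lies on the way, which is another measure.

The atoms to read at that point are C4 and C5, and O7 and C9. 40% into the stretch of the path in which the bonds change, the electronic energy at B3LYP-D3(BJ)/def2-SVP in the gas phase stands at 21.4 kcal/mol above the minimum at the reactant end of the path; C4-C5 is 2.06 Å long (bond order 0.42), O7-C9 is 1.65 Å long (0.66). The point at 40% of that stretch is not the path's end: its energy stands 51.9 kcal/mol above the minimum at the product end of the path. The calculation gives a reaction energy of -30.5 kcal/mol in electronic energy between the minima at the two ends of the path at B3LYP-D3(BJ)/def2-SVP in the gas phase.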